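`C/[N:8]=[N+:2](\C)[N-:6]C(=O)C(F)(F)F.COC[CH:4]=[CH2:9]>>COC[C@@H:4]1[N:6](C(=O)C(F)(F)F)[N:2](C)[N:8](C)[CH2:9]1`

`CC(=O)[N-:6]/[N+:2](C)=[N:8]/C.COC[CH:4]=[CH2:9]>>COC[C@@H:4]1[N:6](C(C)=O)[N:2](C)[N:8](C)[CH2:9]1`

The pair shown is made of two reactions of a single class: from left to right as drawn, a 1,3-dipolar cycloaddition of an azimine to an alkene each time.

The two reactions differ at one place: the trifluoroacetyl member carries a trifluoroacetyl group on N6, and the acetyl member carries an acetyl group there. In both members the left-hand side holds two molecules. One is the azimine, a chain of three nitrogen atoms, N8, N2 and N6, with a methyl group on N8, a methyl group on N2, a formal positive charge on N2 and a formal negative charge on N6. The other is an alkene whose double bond joins C4, which bears a methoxymethyl group, to the terminal methylene carbon C9. The right-hand side holds one uncharged molecule with a five-membered ring of N6, N2, N8, C9 and C4. Two new bonds stand there, N8-C9 and N6-C4. N8-N2 and C9-C4, both double on the left, each drop to a single bond. No pair of atoms bonded on the left stands apart on the right. The changed group sits on N6 on both sides, and N6 is itself an atom whose bonds change. Its carbonyl carbon is bonded to the negatively charged end of the nitrogen chain on the left and to a ring nitrogen on the right. The three fluorine atoms of the trifluoroacetyl member, and the three hydrogen atoms at the same place in the acetyl member, stand on the carbon two bonds from N6.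

The structures of reactants and products were optimised once, at B3LYP-D3(BJ)/def2-SVP, and both levels use them; neither the kind of energy nor the medium changes: each number is an electronic reaction energy in the gas phase; a reaction energy is, for both members, the difference between the separate, relaxed molecules of the two sides, left-hand side subtracted from right-hand side; a difference of 1.0 kcal/mol or less is too close to call; above that, the lower reaction energy is the more negative or less positive one. At B3LYP-D3(BJ)/def2-SVP the trifluoroacetyl member shows a reaction energy of -51.5 kcal/mol, the acetyl member one of -52.1 kcal/mol; the two differ by 0.6 kcal/mol: too close to call. The reaction energies at B3LYP-D3(BJ)/def2-TZVP are -40.4 kcal/mol (the trifluoroacetyl member) and -42.4 kcal/mol (the acetyl member); the acetyl member's reaction energy is the lower of the two, by 2.0 kcal/mol. The acetyl member's reaction energy less the trifluoroacetyl member's equals the energy of an exchange on paper, in which the acetyl member's reaction runs forwards and the trifluoroacetyl member's backwards. On going from B3LYP-D3(BJ)/def2-SVP to B3LYP-D3(BJ)/def2-TZVP the reaction energy of the trifluoroacetyl member shifts by +11.1 kcal/mol, the one of the acetyl member by +9.7 kcal/mol: the difference goes from -0.6 kcal/mol to -2.0 kcal/mol, a change of 1.4 kcal/mol. From 214 reactions of this class 289 pairs were formed and counted: a reaction energy shifts by 10.1 kcal/mol in the median, a difference by 0.6 kcal/mol (sizes only); eight in ten differences change by 1.4 kcal/mol at most; 224 pairs can be ranked at B3LYP-D3(BJ)/def2-SVP, and at B3LYP-D3(BJ)/def2-TZVP the ranking is unchanged in 201, reversed in 1 and lost, as too close, in 22; this pair was itself counted. Looking ahead to the next pair of this class, carry the difference at B3LYP-D3(BJ)/def2-SVP over unchanged; eight times out of ten the difference at B3LYP-D3(BJ)/def2-TZVP lies within 1.4 kcal/mol of that; the lower member stays the lower in 201 of 224 pairs that can be ranked; one reaction energy alone shifts by 10.1 kcal/mol in the median, at least double the 0.6 kcal/mol of a difference; what is measured is the change of level, not the error of either level. Carried over unchanged, this pair's difference would be off by 1.4 kcal/mol, within the 1.4 kcal/mol allowed; no ranking can be given at B3LYP-D3(BJ)/def2-SVP; at B3LYP-D3(BJ)/def2-TZVP the acetyl member is the lower.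

How often such an estimate holds was counted on some computed cases of the class; for further cases it may hold less often.

With the geometries unchanged, a better level, ωB97M-V/def2-TZVP, gives reaction energies of -51.9 kcal/mol for the trifluoroacetyl member and -53.8 kcal/mol for the acetyl member.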